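A single saturated carbon links the two reacting ends of this molecule, and it bears a methyl group and one hydrogen: `CC([N:7]=[CH2:9])[CH:4]=[C:5]=[CH2:2]>>C[C@@H]1[N+:7](=[CH2:9])[C:5](=[CH2:2])[CH-:4]1`. The class of this step gathers steps that start from one molecule, drawn from a public data set and recomputed alike, in each of which, as here, a carbon-nitrogen bond forms and a carbon-carbon double bond becomes a single bond. The class takes in which changing bonds share an atom and leaves out all else in a structure; in size the members go up to 10 non-hydrogen atoms.

What is the molecule? The reactant `CC([N:7]=[CH2:9])[CH:4]=[C:5]=[CH2:2]` is an open chain with an unsaturated group on each side of that saturated carbon, and it carries no formal charge. On one side stands the allene unit: C4 carries one hydrogen and is doubly bonded to the central carbon C5, and C5 is doubly bonded in turn to the terminal methylene carbon C2. On the other side stands the imine nitrogen N7, with a single bond to the saturated carbon and a double bond to the methylene carbon C9.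

Which bonds change? The nitrogen N7 attaches to the central allene carbon, and the new bond N7-C5 forms. C4-C5 drops to a single bond.

What is new in the product `C[C@@H]1[N+:7](=[CH2:9])[C:5](=[CH2:2])[CH-:4]1`? A four-membered ring, made of N7, C5, C4 and the carbon with the methyl group. N7 now bears a formal positive charge beside its double bond to C9, C4 a formal negative charge and one hydrogen, and C5 an exocyclic double bond to C2.

Electronic energies in the gas phase, barriers from the minimum at the reactant end of the path; both levels on geometries from B3LYP-D3(BJ)/def2-SVP. At M06-2X/def2-TZVP this step's barrier is 48.2 kcal/mol, at ωB97M-V/def2-TZVP 47.9 kcal/mol: a move by -0.3 kcal/mol. Over 96 steps of the class, computed alike, that change has a median of -1.2 kcal/mol; its middle eight tenths run from -2.0 kcal/mol to 0.0 kcal/mol: this step lies inside that span. The barrier at ωB97M-V/def2-TZVP of a next step computed alike is estimated by its barrier at M06-2X/def2-TZVP with the class's median added, give or take 1.2 kcal/mol: of the steps counted, eight of ten or more bear that out. This step's own two misses: 0.3 kcal/mol with nothing added, 0.9 kcal/mol with the median added (47.0 kcal/mol against 47.9 kcal/mol); the second is within the allowance; here the barrier at M06-2X/def2-TZVP taken as it is lies nearer than the sum. This step belongs to the 96 steps counted.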